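As drawn, the carbodiimide `C[N:5]=[C:6]=[N:7]CC#N` bears a methyl group on N5 and a cyanomethyl group on N7, and its central carbon C6 is doubly bonded to each of these two nitrogens. Its partner is acetic acid, `C[C:1](=[O:8])[OH:2]`, with the carbonyl oxygen O8 and the hydroxyl oxygen O2 on C1, and the acidic hydrogen H2 on O2. The two molecules give one product, `C/[N:5]=[C:6](/[NH:7]CC#N)[O:8][C:1](C)=[O:2]`. As drawn, from left to right, this step is an addition of a carboxylic acid to a carbodiimide over a ring of six, giving the O-acylisourea. The atoms of that ring are H2, O2, C1, O8, C6 and N7, in that order. Two bonds are new on the product side: C6-O8 forms between the central carbon of the carbodiimide and the carbonyl oxygen of the acid, and N7-H2 forms at the nitrogen that bears the cyanomethyl group. One bond is gone: O2-H2 breaks. N7-C6 drops to a single bond, O8-C1 drops to a single bond, and C1-O2 rises to a double bond. In the product, O8 bridges C6 and C1, and O2 is the carbonyl oxygen of the acetyl group. One methylene carbon separates N7 from the cyano group. Throughout this class two molecules become one; both reaction energies are taken between the separate, relaxed molecules of the two sides, the reactant side's energy being taken off the product side's; the level is B3LYP-D3(BJ)/def2-SVP in the gas phase, for geometries and harmonic frequencies too. This step's reaction energy is -22.2 kcal/mol in electronic energy and -19.4 kcal/mol with zero-point energy: a correction of +2.8 kcal/mol. Zero-point energy is what vibrations hold even at absolute zero; two molecules end as one, so free motion has turned into further vibrations, and the product side holds more zero-point energy. Leaving the class aside and counting all 22,029 computed steps in which two molecules become one, none larger than 28 non-hydrogen atoms, the median of the corrections is +4.5 kcal/mol and four in five fall between +3.4 kcal/mol and +5.6 kcal/mol; where no class is known, add 4.5 kcal/mol to the electronic reaction energy and keep a margin of 1.1 kcal/mol. That margin comes from the classes counted, most of them cycloadditions, and holds less often outside them. Counting this class alone, 49 steps give a median correction of +2.6 kcal/mol, four in five between +2.4 kcal/mol and +2.9 kcal/mol; this step lies inside that range. On a further step of the class the estimate of the reaction energy with zero-point energy is its electronic reaction energy plus 2.6 kcal/mol, give or take 0.3 kcal/mol, as far as that range reaches from the median; neither margin says how accurate a reaction energy is at this level: each measures the spread of the correction. Here the rule by the count of molecules yields -17.7 kcal/mol and the calculation -19.4 kcal/mol: a gap of 1.7 kcal/mol, outside that rule's margin of 1.1 kcal/mol. The class's rule on this step: -22.2 kcal/mol plus 2.6 kcal/mol gives -19.6 kcal/mol, 0.2 kcal/mol from the computed -19.4 kcal/mol, inside the class's margin of 0.3 kcal/mol; here the class's rule comes nearer.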